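On seeing `c1(ccccc1)C(NC(N(CC[C@H](c1ccccc1)O[c:3]1[cH:7][cH:5]c(C(F)(F)F)cc1)C)=S)=O.F[C:2](F)F>>N(C(=S)N(CC[C@H](c1ccccc1)O[C:3]1[C@H:7]([C:2](F)(F)F)[CH:5]=C(C=C1)C(F)(F)F)C)C(c1ccccc1)=O`, the forecaster thought of an electrophilic radical taking a ring carbon. As drawn, the step is an attack of a small carbon radical at a carbon of a six-membered aromatic ring.

I read the drawing myself before anything else. C3 bears the ether oxygen. C7 is bonded to C3 and C5. C5 is bonded to the ring carbon that bears the ring trifluoromethyl group. C2 is the carbon of the incoming radical. One bond forms, C7-C2. Nothing breaks. In the product C7 bears C2 and a hydrogen. C3-C7 and C7-C5 are drawn as single bonds there. C3 carries the unpaired electron as drawn. The product ring shows two carbon-carbon double bonds.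

Now the forecaster's reasoning. The forecaster reasoned that the trifluoromethyl radical would add to arenes easily. The forecaster thought the new bond would be strong enough to pay for the ring's lost aromatic character. The forecaster pictured an early transition state with a forming C7-C2 bond stretched beyond a normal single bond. The forecaster reasoned that the ether oxygen would push electron density to the ortho position. That should suit an electrophilic radical. It expected the spin of the adduct to reach C3, where the oxygen lone pair should stabilise it. The forecaster thought the ring trifluoromethyl group would raise the barrier slightly. The forecaster reasoned from the barrier of unsubstituted benzene. It expected the activated ortho site to lower that barrier somewhat. It expected dispersion contact with the large substrate to lower it a little further.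

Two questions remain for me: how high the barrier is, and how long C7-C2 is at the transition state.

Now the height. Barriers start from the separate molecules, as gas-phase electronic energy. The source of both energies and geometries is OrbMol v2, which is a neural network potential. The computation yields a 4.2 kcal/mol barrier. The blind guess of 3.5 kcal/mol for the barrier ended up 0.7 kcal/mol too low. This step carries a reaction energy that comes to -18.5 kcal/mol between the separate, relaxed molecules of both sides. The path started from one starting conformer.

Now I turn to the ring bonds at C7. I begin with C3-C7 measuring 1.39 Å at the path's start and a C7-C5 distance of 1.39 Å at the reactant end of the path. Beside these I set a C3-C7 distance of 1.42 Å at the transition state and a C7-C5 distance of 1.42 Å at the transition state. The third picture has C3-C7 of length 1.51 Å at the path's product end and a C7-C5 distance of 1.50 Å at the product end.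

For the forming bond I note C7-C2 measuring 1.54 Å at the end of the path, and beside it a C7-C2 distance of 2.16 Å in the transition state. The guess of 2.30 Å for C7-C2 was 0.14 Å too long. The potential approximates ωB97M-V in def2-TZVPD. One shift fitted to DFT on similar steps raised the energy of the separated reactants by four tenths of a kcal/mol.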